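What happens to the cycloaddition of this dipole when the ethyl group on its alkene partner is replaced by an oxazol-2-yl ring?

Let's begin with the drawing of the oxazol-2-yl member: `CC(C)/[CH:1]=[S+:8]/[O-:3].C[C:2](c1ncco1)=[CH2:4]>>CC(C)[C@@H:1]1[S:8][O:3][CH2:4][C@:2]1(C)c1ncco1`. The dipole is `CC(C)/[CH:1]=[S+:8]/[O-:3]`. Its C1 carries an isopropyl group and one hydrogen, S8 stands in the middle with the formal positive charge, and O3 is the other end with the formal negative charge. The alkene is `C[C:2](c1ncco1)=[CH2:4]`. Its C2 carries a methyl group and the oxazol-2-yl ring, and its C4 is a bare methylene end. In the other member the alkene is `CC[C:2](C)=[CH2:4]`, where C2 carries the methyl group and an ethyl group in place of the ring. The dipole is the same in both. Two bonds form, C1-C2 and O3-C4, and they close a five-membered ring of C1, C2, C4, O3 and S8 in the product `CC(C)[C@@H:1]1[S:8][O:3][CH2:4][C@:2]1(C)c1ncco1`. The group that varies sits directly on C2, one of the atoms of the new C1-C2 bond.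

What would one expect from these structures alone? The forecaster reasoned that the ethyl group would offer no conjugation to the alkene. It reasoned that the oxazol-2-yl ring would extend conjugation over the alkene. The forecaster argued that bond formation at C2 would benefit from delocalization into that ring at the transition state. The forecaster concluded that the oxazol-2-yl member would have the lower barrier, and it guessed how wide the gap would be.

The level is ωB97M-V/def2-TZVP//B3LYP-D3(BJ)/def2-SVP in the gas phase and the energies are given in electronic energy, unless something else is named; a barrier is counted from the separated molecules. On the order of the two members: the blind forecast that the oxazol-2-yl member would have the lower barrier holds: the barrier in electronic energy above the separated molecules at ωB97M-V/def2-TZVP//B3LYP-D3(BJ)/def2-SVP in the gas phase for the oxazol-2-yl member, 18.4 kcal/mol, is lower than that for the ethyl member, 24.1 kcal/mol. The blind forecast of 2.5 kcal/mol for the gap by which the oxazol-2-yl member would lie below the other, both barriers taken in electronic energy above the separated molecules at ωB97M-V/def2-TZVP//B3LYP-D3(BJ)/def2-SVP in the gas phase, came out 3.2 kcal/mol too small. In the calculation, the barrier in electronic energy above the separated molecules at ωB97M-V/def2-TZVP//B3LYP-D3(BJ)/def2-SVP in the gas phase of the oxazol-2-yl member lies 5.7 kcal/mol below that of the ethyl member.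

Now let's look at each member's transition state. In both members the reacting atoms form a ring of five atoms there, with the exo shape. Endo and exo go by the alkene's methyl group here, and not by the group that is varied. By bond order is meant the Wiberg bond order in the IAO basis, by charge the IAO charge, at B3LYP-D3(BJ)/def2-SVP. The varied group stands on C2. The next bond to ask about is C1-C2, so how far has it come? The share of its change in bond order that C1-C2 has made at the transition state of the ethyl member, 38%, is larger than that at the transition state of the oxazol-2-yl member, 31%. And O3-C4, the bond at the methylene end? The share of its change in bond order that O3-C4 has made at the transition state of the oxazol-2-yl member, 47%, is larger than that at the transition state of the ethyl member, 38%. Within one member the two bonds can also be set against each other: C1-C2 and O3-C4 are about equally far along at the transition state of the ethyl member. Where do these transition states stand on the path? The transition state is early in both members.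

Let's turn to the charges, member against member, and take the alkene carbons to begin with. On that side, the charge on C2 at the transition state of the ethyl member, -0.01 e, is more positive than that at the transition state of the oxazol-2-yl member, -0.06 e. At the methylene end, the charge on C4 at the transition state of the ethyl member, -0.19 e, is more negative than that at the transition state of the oxazol-2-yl member, -0.15 e. Now the two ends of the dipole. At the oxygen end, the charge on O3 at the transition state of the oxazol-2-yl member, -0.65 e, is more positive than that at the transition state of the ethyl member, -0.69 e. At the carbon end, the charge on C1 at the transition state of the ethyl member, -0.28 e, and that at the transition state of the oxazol-2-yl member, -0.26 e, are about the same.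

Where does the step end? The reaction energy in electronic energy between the separate, relaxed molecules of the two sides at ωB97M-V/def2-TZVP//B3LYP-D3(BJ)/def2-SVP in the gas phase for the ethyl member, -31.3 kcal/mol, and that for the oxazol-2-yl member, -30.8 kcal/mol, are about the same. Finally, here are the barriers once again: the barrier in electronic energy above the separated molecules at B3LYP-D3(BJ)/def2-SVP in the gas phase for the ethyl member, 12.5 kcal/mol, is higher than that for the oxazol-2-yl member, 6.4 kcal/mol.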